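Look at the groups first, in `C[N+:7]([BH-:6](C1CC1)C1CC1)=[CH2:5]>>C[N:7]([B:6](C1CC1)C1CC1)[CH3:5]`. B6 carries two cyclopropyl groups and one hydrogen, H6, and each of those rings is joined to boron through a single ring carbon. Boron is bonded directly to N7. N7 carries a methyl group and is double-bonded to C5, a methylene end with two hydrogens of its own and no carbon group. The reactant is one molecule with two formal charges on neighbouring atoms: plus on N7 and minus on B6. Nothing comes in from outside and nothing splits off, so the product is an isomer of the reactant. The chemistry is one hydrogen moving from boron to carbon: the H6-C5 bond forms and the B6-H6 bond breaks in the same step, and the C5-N7 double bond drops to a single bond. The product is a neutral aminoborane, in which C5 is a methyl group with three hydrogens, N7 holds two methyl groups and B6 has three neighbours.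

For this reaction's class there is a card (a summary in numbers, counted over reactions of one class), made from 57 reactions that we computed ourselves; as drawn, each is a hydride shift from boron to carbon in the Lewis adduct of a borane and an imine; all of them start from the adduct of borane, dimethylborane, or another borane with a hydrogen on boron, and the N-methylimine of cyclobutanone, an imine of formaldehyde, an imine of acetone, or an N-methyl ketimine with two identical carbon groups on the imine carbon, and have their barrier counted from that adduct, not from the free reactants. Energies are electronic energies at ωB97M-V/def2-TZVP//B3LYP-D3(BJ)/def2-SVP in the gas phase; a barrier counts from the minimum at the reactant end of the path. The card's barriers have a median of 25.1 kcal/mol; eight of ten lie between 20.9 kcal/mol and 28.8 kcal/mol. The card's test on itself: each member is left out in turn and given the median of the others; the mean absolute error is 2.6 kcal/mol, and 49% of the estimates lie within two kcal/mol. Estimated from the other members alone, this reaction's barrier is 25.0 kcal/mol. This reaction's barrier from the calculation itself is 25.3 kcal/mol. This reaction's barrier falls inside the span of eight of ten of the card's barriers. The estimate stands 0.3 kcal/mol too low, which is smaller than the 2.6 kcal/mol that the card errs by on the mean. At the saddle point, for H6-C5 eight of ten of the card's reactions have 1.88 Å to 1.99 Å, the card estimates 1.93 Å, and the calculation gives 1.91 Å; for B6-H6 eight of ten of the card's reactions have 1.25 Å to 1.27 Å, the card estimates 1.26 Å, and the calculation gives 1.27 Å.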